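`C[C:6](=[O:3])[C:1](CC#N)=[C:10]=[O:2].[CH2:8]=[O:7]>>C[C:6]1=[C:1](CC#N)[C:10](=[O:2])[O:7][CH2:8][O:3]1`

`C[C:6](=[O:3])[C:1](CC#N)=[C:10]=[O:2].FC(F)(F)[CH:8]=[O:7]>>C[C:6]1=[C:1](CC#N)[C:10](=[O:2])[O:7][C@@H:8](C(F)(F)F)[O:3]1`

Each of the two reactions drawn here, read from left to right, is a [4+2] cycloaddition of an alpha-oxoketene with a carbonyl compound to a 1,3-dioxin-4-one.

A single change separates the two structures: C8 of the carbonyl partner carries two hydrogen atoms in the hydrogen member, whereas a trifluoromethyl group replaces one of them in the trifluoromethyl member. That partner is formaldehyde in the hydrogen member and trifluoroacetaldehyde in the trifluoromethyl member, with C8 doubly bonded to O7 in each. The other molecule is one and the same alpha-oxoketene in both reactions. Its C1 bears a cyanomethyl chain, an acetyl group and the ketene carbon C10, which is doubly bonded to C1 and to O2. The acetyl group holds C6, which carries a methyl group and is doubly bonded to O3. The chain O3, C6, C1, C10 supplies four ring atoms, and the carbonyl partner supplies two. Two bonds form: O3-C8 and C10-O7. C8-O7, O3-C6 and C1-C10 each drop to a single bond, and C6-C1 rises to a double bond. The changed group sits directly on C8, a reacting atom that takes on the new bond to O3. Each product contains a six-membered ring. Its atoms run O3, C6, C1, C10, O7, C8 and back to O3, with O2 as a carbonyl oxygen on C10. C8 lies between the two ring oxygens: a methylene carbon in the hydrogen member, and in the trifluoromethyl member a stereocentre drawn as one configuration.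

All barriers here are electronic energies in the gas phase; the zero of both barriers is the separated molecules; which barrier is the lower is said only for gaps over 1.0 kcal/mol; one set of geometries, from B3LYP-D3(BJ)/def2-SVP, serves both levels.

At M06-2X/def2-TZVP one finds a barrier of 6.2 kcal/mol for the hydrogen member and of 4.9 kcal/mol for the trifluoromethyl member; the trifluoromethyl member's is the lower by 1.3 kcal/mol.

The hydrogen member's barrier stands at 5.0 kcal/mol and the trifluoromethyl member's at 3.5 kcal/mol at ωB97M-V/def2-TZVP, a gap of 1.5 kcal/mol with the trifluoromethyl member as the lower.

Set against M06-2X/def2-TZVP, ωB97M-V/def2-TZVP moves the hydrogen member's barrier by -1.2 kcal/mol and the trifluoromethyl member's by -1.4 kcal/mol; taken as the trifluoromethyl member's barrier less the hydrogen member's, the gap is -1.3 kcal/mol at M06-2X/def2-TZVP and -1.5 kcal/mol at ωB97M-V/def2-TZVP, a move of 0.2 kcal/mol.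

Across 628 counted pairs of 377 reactions in this class, a barrier's move has a median size of 1.3 kcal/mol, a gap's move one of 0.3 kcal/mol, and eight of ten gaps move by no more than 0.6 kcal/mol; counted over the 302 pairs whose gap is called at M06-2X/def2-TZVP: the same order at ωB97M-V/def2-TZVP in 245, the other order in none, too close to call in 57; the count holds this pair too.

For a further pair of this class, take the gap at M06-2X/def2-TZVP as the estimate of the gap at ωB97M-V/def2-TZVP, usually to within 0.6 kcal/mol; the barriers themselves move at least twice as far: 1.3 kcal/mol in the median against 0.3 kcal/mol; how true either level is lies outside these numbers.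

Worked on this pair: a move of 0.2 kcal/mol, within the 0.6 kcal/mol that eight of ten keep; the order of the two holds, with the trifluoromethyl member the lower at M06-2X/def2-TZVP as at ωB97M-V/def2-TZVP.

How often such an estimate holds was counted on some computed cases of the class; for further cases it may hold less often.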